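Student: In this step, which bonds change, and how high is the barrier?

Tutor: Start with the drawing, `O=[C:6]1[C@@H:9]2[C@@H](c3ncco3)C[C@@H:5]([CH:7]=[CH:4]2)[O:8]1>>O=[C:6]=[O:8].c1coc([C@H]2C[CH:5]=[CH:7][CH:4]=[CH:9]2)n1`, and with what sits at the reacting atoms. C9 is a bridgehead carbon carrying one hydrogen, and its neighbours are the carbonyl carbon C6, the alkene carbon C4 and an unlabelled ring carbon that bears an oxazole ring. C5, the other bridgehead, also carries one hydrogen and is bonded to the ring oxygen O8, the alkene carbon C7 and an unlabelled methylene group. The step drawn here, read from left to right, is a retro-Diels-Alder loss of carbon dioxide from the bicyclic adduct of a 2-pyrone and an alkene. In the reactant, `O=[C:6]1[O:8][C@@H:5]2[CH:7]=[CH:4][C@H:9]1[C@@H](c1ncco1)C2`, three bridges of two atoms each join C9 and C5: C6 and O8 of the lactone, C4 and C7 of the alkene, and the substituted carbon with its methylene neighbour. Two bonds break, C9-C6 and C5-O8. O8-C6 rises to a double bond, and this gives `O=C=O`. The six-membered ring of `[CH:7]1=[CH:5]C[C@H](c2ncco2)[CH:9]=[CH:4]1` remains: C9-C4 rises to a double bond, C7-C5 rises to a double bond, and C4-C7 drops to a single bond.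

Barriers are told in electronic energy, at B3LYP-D3(BJ)/def2-SVP; barriers are heights above the reactant at its lowest located minimum; the structures are the gas-phase ones throughout, and a solvent model is laid on them in single-point calculations. This step has a barrier of 31.4 kcal/mol in the gas phase and one of 29.3 kcal/mol in a conductor-like polarizable continuum model of acetonitrile; that makes a shift of -2.1 kcal/mol. With 400 steps of this class counted, the same change of medium shifts the barrier by -1.8 kcal/mol in the median, and by -2.4 kcal/mol to -0.8 kcal/mol in eight of ten; this step is one of the counted; it lies within that span. Turning to a further step of this class, the estimate of the barrier in the conductor-like model of acetonitrile is the value in the gas phase less 1.8 kcal/mol, in most cases within 1.0 kcal/mol, the farthest that the span runs from its median; the margin takes up the spread of the shift: how near a continuum model comes to a real solvent is another matter; at 1.0 kcal/mol the margin is over half of the median's 1.8 kcal/mol: the rule says which way the barrier shifts rather than how far. Worked through for this step, 31.4 kcal/mol less 1.8 kcal/mol equals 29.6 kcal/mol; in the conductor-like model of acetonitrile the calculation finds 29.3 kcal/mol; the gap, 0.3 kcal/mol, lies inside the margin; with nothing taken off the gap would be 2.1 kcal/mol.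

How often such an estimate holds was counted on some computed cases of the class; for further cases it may hold less often.

On the same geometries the more reliable ωB97M-V/def2-TZVP gives this step a gas-phase barrier of 38.4 kcal/mol.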